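The methoxy member: `CO[c:5]1o[cH:8][cH:4][cH:6]1.C1CC1[CH:2]=[O:3]>>CO[C@@:5]12O[C@@H:8]([CH:4]=[CH:6]1)[O:3][C@H:2]2C1CC1`

The chloro member: `Cl[c:5]1o[cH:8][cH:4][cH:6]1.C1CC1[CH:2]=[O:3]>>Cl[C@@:5]12O[C@@H:8]([CH:4]=[CH:6]1)[O:3][C@H:2]2C1CC1`

As drawn, from left to right, either reaction is a hetero-Diels-Alder reaction of a diene with a heterodienophile.

The single change between the two structures is the group on C5 of the furan: the methoxy member carries a methoxy group on that carbon, the chloro member a chlorine atom. The furan ring in each member consists of the ring oxygen, C5, C6, C4 and C8, with C5-C6 and C4-C8 drawn as double bonds; C5 and C8 are the two carbons bonded to the ring oxygen, and C8 bears a hydrogen. The partner in both members is cyclopropanecarbaldehyde, whose carbon C2 is double-bonded to O3 and bonded to the cyclopropyl ring. C5-C2 forms between the substituted furan carbon and the aldehyde carbon, and C8-O3 forms between the unsubstituted furan carbon and the aldehyde oxygen. No bond breaks. C5-C6 drops to a single bond, C4-C8 drops to a single bond, C2-O3 drops to a single bond, and C6-C4 rises to a double bond. The changed group sits directly on C5, an atom that gains a bond. Each product is a bicycle in which the former ring oxygen bridges C5 and C8, with a six-membered ring through C5, C2, O3, C8, C4 and C6; C2 carries the cyclopropyl ring, and C5 retains the methoxy group or the chlorine atom.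

The barriers are given in electronic energy, all of them at B3LYP-D3(BJ)/def2-SVP; at 1.0 kcal/mol or less a gap counts as too close to call; either member's barrier starts from the separated molecules; the geometries come from the gas phase for both media. In the gas phase the barrier is 26.8 kcal/mol for the methoxy member and 25.5 kcal/mol for the chloro member: the two lie 1.3 kcal/mol apart, and the chloro member has the lower barrier. In a conductor-like polarizable continuum model of acetonitrile the calculation gives 27.6 kcal/mol for the methoxy member and 25.7 kcal/mol for the chloro member, a gap of 1.9 kcal/mol with the chloro member as the lower. Between the gas phase and the conductor-like model of acetonitrile the two barriers move by +0.8 kcal/mol (the methoxy member) and +0.2 kcal/mol (the chloro member); the gap between the two, counted as the chloro member's barrier less the methoxy member's, changes from -1.3 kcal/mol to -1.9 kcal/mol, by 0.6 kcal/mol. Taking the counted pairs of the class together, 501 pairs of 513 reactions, a gap moves by 0.6 kcal/mol in the median where a barrier moves by 0.9 kcal/mol (sizes alone), and by 1.3 kcal/mol or less in eight pairs of ten; 350 of the pairs have a gap that is called in the gas phase: in the conductor-like model of acetonitrile the order is kept in 322 of these, turned round in none and too close to call in 28; this pair is among those counted. Should a further pair of this class come up, the gap in the gas phase stands for the gap in the conductor-like model of acetonitrile, give or take 1.3 kcal/mol in eight cases of ten; a barrier by itself moves by 0.9 kcal/mol in the median, more than a gap (0.6 kcal/mol) but less than twice as far; these numbers are on the change of medium alone, not on how true the continuum model is. The gap of this pair moves by 0.6 kcal/mol, which lies within the 1.3 kcal/mol that covers eight cases of ten; the order of the two holds, with the chloro member the lower in the gas phase as in the conductor-like model of acetonitrile.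

How often such an estimate holds was counted on some computed cases of the class; for further cases it may hold less often.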